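On seeing the two structures, the forecaster thought of the nitrogens in the six-membered ring and of the sulfur on the alkene. The step in question is `[cH:1]1[cH:8][n:4][n:2][cH:7][n:5]1.CS[C:9](C)=[CH2:10]>>CS[C@:9]1(C)[C@@H:7]2[N:2]=[N:4][C@@H:8]([CH:1]=[N:5]2)[CH2:10]1`.

The step drawn here, read from left to right, is a Diels-Alder reaction of an azine with an alkene.

Partner A is `[cH:1]1[cH:8][n:4][n:2][cH:7][n:5]1`, which bears C1, N2, N4, N5, C7 and C8, and partner B is `[CH2:10]=[C:9](C)SC`, which bears C9 and C10.

What does the drawing fix? The ring runs C1, C8, N4, N2, C7, N5 and back to C1. C7 stands between N2 and N5, and C8 stands between C1 and N4. C9 carries the methyl group and the methylthio group, and C10 is the methylene end. C8-C10 forms and C7-C9 forms, so C9 and C10 become a bridge of two carbons across the ring. In the drawn product, N2 and N4 are joined by a double bond, and so are C1 and N5, while the C9-C10 double bond has become a single bond. C7 and C8 are saturated ring carbons there, each with one hydrogen.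

How should the two partners pair up? The forecaster reasoned that the nitrogens would drain electron density from the ring carbons. It reasoned that the sulfur lone pair would push density onto C10, and that C10 would be the nucleophilic end of the alkene. C9 should then carry any positive character in the transition state.

What would that mean for each contact? C7 was thought to be the most electrophilic ring carbon. The forecaster judged its contact with C9 to be electronically mismatched, and it reasoned that the two groups on C9 would stand in the way as well. The C7-C9 distance should therefore be long at the transition state. The forecaster pictured the C8-C10 contact as the easier one, and it assumed that the nucleophilic end would reach a ring carbon that was still electron-poor. That distance should be considerably shorter.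

What of the barrier and the transition state? The forecaster argued that the unfavourable pairing would push the barrier above that of the opposite orientation. The forecaster judged the transition state from the two contacts and that barrier, and it concluded that the transition state would be central.

The calculation now takes over. Unless something else is named, an energy here is an electronic energy at PBE0-D3(BJ)/def2-TZVP on geometries from B3LYP-D3(BJ)/def2-SVP in the gas phase, and a barrier is counted from the separated molecules.

Which orbitals face each other? Partner B comes with the HOMO of partner B at -5.8 eV at B3LYP-D3(BJ)/def2-SVP, and partner A comes with the LUMO of partner A at -2.3 eV at B3LYP-D3(BJ)/def2-SVP. The gap from the HOMO of partner A to the LUMO of partner B at B3LYP-D3(BJ)/def2-SVP, 7.1 eV, is larger than the gap from the HOMO of partner B to the LUMO of partner A at B3LYP-D3(BJ)/def2-SVP, 3.5 eV.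

How long are the two contacts at the saddle point? The optimised structure has a C8-C10 distance of 1.98 Å at the transition state. The forecast of 2.10 Å for C8-C10 is 0.12 Å longer than the calculated value and counts as a hit. The product end of that contact comes with a C8-C10 distance of 1.56 Å at the product end of the path.

At C7 and C9, the saddle point shows a C7-C9 distance of 2.33 Å at the transition state. The forecast of 2.55 Å for C7-C9 is 0.22 Å longer than the calculated value. The product end of this contact comes with a C7-C9 distance of 1.58 Å at the product end of the path.

Charges are IAO charges and bond orders are Wiberg bond orders in the IAO basis, at B3LYP-D3(BJ)/def2-SVP. How far has the electronic change gone at the saddle point? Between the partners, the bond order of C8-C10 at the transition state, 0.51, is larger than that of C7-C9, 0.29. Inside the ring, the calculation finds a bond order of 1.61 for N4-N2 at the transition state and a bond order of 1.61 for C1-N5. The alkene of partner B stands at a bond order of 1.39 for C10-C9. Measured against the two ends of the path, C8-C10 stands at 53% of its change in bond order, and C7-C9 stands at 31% of its change in bond order. On average the two forming bonds stand at 42% of their change in bond order. The two contacts come with a synchronicity of 0.74 at the transition state. The blind forecast that the transition state would be central holds: the transition state is central.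

What does the step release from end to end? The two sides are separated by a reaction energy in electronic energy between the separate, relaxed molecules of the two sides at PBE0-D3(BJ)/def2-TZVP//B3LYP-D3(BJ)/def2-SVP in the gas phase that comes to -15.2 kcal/mol.

What does the saddle point cost? Both molecules must change shape to reach it, and the electronic distortion energy of partner A at B3LYP-D3(BJ)/def2-SVP in the gas phase, 25.1 kcal/mol, is larger than that of partner B, 14.8 kcal/mol. Their contact at that shape brings an electronic interaction energy of -21.7 kcal/mol between the two distorted partners at the transition state at B3LYP-D3(BJ)/def2-SVP in the gas phase. The 25.1 kcal/mol of electronic energy to distort partner A, the 14.8 kcal/mol of electronic energy to distort partner B and the electronic interaction energy of -21.7 kcal/mol between them add up to the barrier of 18.2 kcal/mol in electronic energy above the separated molecules at B3LYP-D3(BJ)/def2-SVP in the gas phase.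

How high is the climb in the end? The calculation arrives at a barrier in electronic energy above the separated molecules at PBE0-D3(BJ)/def2-TZVP//B3LYP-D3(BJ)/def2-SVP in the gas phase that comes to 18.7 kcal/mol. The blind forecast of 24.0 kcal/mol for the barrier in electronic energy above the separated molecules at PBE0-D3(BJ)/def2-TZVP//B3LYP-D3(BJ)/def2-SVP in the gas phase lies 5.3 kcal/mol over the calculated value.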